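Handed the step `C[CH:1]=[N+:7]=[N-:2].COC(=O)C1=CC(=O)[CH:8]=[CH:5]C1=O>>COC(=O)C1=CC(=O)[C@H:8]2[C@@H:1](C)[N:7]=[N:2][C@H:5]2C1=O`, the forecaster thought of C1 as the nucleophilic end of a dipole. As drawn, from left to right, this step is a 1,3-dipolar cycloaddition of a diazo compound to an alkene. Partner A is `C[CH:1]=[N+:7]=[N-:2]`, which bears C1, N2 and N7, and partner B is `COC(=O)C1=CC(=O)[CH:8]=[CH:5]C1=O`, which bears C5 and C8. Read off the drawing, C1 carries a methyl group and is joined to N7, which is joined to N2. Partner B is a six-membered ring with two ring carbonyl groups and an ester group. C5 and C8 are the carbons of its unsubstituted double bond, and each sits beside a ring carbonyl group. Two bonds form, C1-C8 and N2-C5, and a five-membered ring closes. C1-N7 drops to a single bond, and C8-C5 drops to a single bond.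

What would somebody make of these drawings alone? The forecaster reasoned that the methyl group would raise the nucleophilicity of C1. It reasoned that the two carbonyl groups and the ester group would make C5 and C8 quite electrophilic. It judged N2 to be the weaker end of the dipole, and it concluded that donation from C1 into partner B should dominate. C1-C8 should then be clearly shorter than N2-C5 at the transition state. The forecaster argued that so good an electronic match and so strongly exothermic a reaction should hold the barrier down. It expected the transition state to be early, with both forming bonds still long.

Each of those claims needs its own number, so the sceptic takes them one at a time. Does the path stop anywhere on the way? The path runs in one stage.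

Then the distances. How far apart are C1 and C8 at the top of the path, and where does that bond end up? The path closes the bond as C1-C8 measuring 1.57 Å at the product end of the path, and the optimised saddle structure has C1-C8 measuring 2.18 Å at the transition state. The forecast of 2.20 Å for C1-C8 is 0.02 Å longer than the calculated value and counts as a hit.

What of the nitrogen-carbon bond? The path closes it as N2-C5 measuring 1.51 Å at the product end of the path, and the same structure has N2-C5 measuring 2.26 Å at the transition state. The forecast of 2.55 Å for N2-C5 is 0.29 Å longer than the calculated value.

How much bonding stands behind those distances? The bond orders are of Wiberg's kind, in the IAO basis and the charges are IAO charges, at B3LYP-D3(BJ)/def2-SVP. The bond order of C1-C8 at the transition state, 0.38, is larger than that of N2-C5, 0.30. And the bonds that lose order along the path? The same structure has a bond order of 1.24 for C1-N7 at the transition state, a bond order of 1.43 for C8-C5 and a bond order of 2.30 for N7-N2.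

How far have the forming bonds come, then? Over the path, C1-C8 has made 41% of its change in bond order, and N2-C5 has made 31% of its change in bond order. On average the two forming bonds stand at 36% of their change in bond order. On the position of the transition state, the blind forecast that the transition state would be early holds: the saddle point is early.

Has charge crossed between the partners on the way up? Partner A has given up 0.23 e of charge at the transition state, and partner B has taken up 0.23 e of charge at the transition state. Which atoms show it? On partner A the calculation has C1 with a charge of -0.19 e at the reactant end of the path and C1 with a charge of -0.08 e at the transition state. The same partner has N2 with a charge of -0.13 e at the reactant end of the path and N2 with a charge of -0.05 e at the transition state. Partner B has C8 with a charge of -0.16 e at the reactant end of the path and C8 with a charge of -0.19 e at the transition state. Beside them stand C5 with a charge of -0.15 e at the reactant end of the path and C5 with a charge of -0.21 e at the transition state.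

Energies remain, and a sceptic wants their convention stated before any of them. What follows is enthalpy at ωB97M-V/def2-TZVP on geometries from B3LYP-D3(BJ)/def2-SVP in the gas phase wherever nothing else is named, with each barrier counted from the separated molecules. The step as drawn carries a reaction energy of -32.1 kcal/mol in enthalpy between the separate, relaxed molecules of the two sides at ωB97M-V/def2-TZVP//B3LYP-D3(BJ)/def2-SVP in the gas phase. How high is the climb from the separated molecules? The calculation assigns the step a barrier in enthalpy above the separated molecules at ωB97M-V/def2-TZVP//B3LYP-D3(BJ)/def2-SVP in the gas phase that comes to 6.0 kcal/mol. The blind forecast of 9.0 kcal/mol for the barrier in enthalpy above the separated molecules at ωB97M-V/def2-TZVP//B3LYP-D3(BJ)/def2-SVP in the gas phase lies 3.0 kcal/mol over the calculated value.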